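Take the reaction as drawn, `O=[C:5]1[CH2:3]/[C:6](=C/c2ccoc2)[O:9]1>>O=[C:5]=[O:9].C(c1ccoc1)=[C:6]=[CH2:3]`, and read off what sits on the reacting atoms. As drawn, from left to right, this step is a loss of carbon dioxide from a 4-alkylidene beta-lactone to an allene.

What do you have on the left? The reactant holds a four-membered ring of three carbons and one oxygen. Walk round it with me. C5 is the carbonyl carbon: it carries an oxygen outside the ring, and inside the ring it is bonded to O9 and to C3. C3 is a methylene group with its two hydrogens, and it stands between C5 and C6. C6 is the alkylidene carbon: it is bonded to C3 and O9 in the ring, and outside the ring it has a double bond to a carbon that bears one hydrogen and a furan ring. O9 stands between C6 and C5 as the ring oxygen of the lactone.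

Which bonds have to change? Look at the four ring bonds in turn. C3-C5 breaks. O9-C6 breaks. These two lie opposite each other in the ring and share no atom. The other two ring bonds stay in place: C3-C6 rises to a double bond, and C5-O9 rises to a double bond. And the furan ring? It stays on the same carbon on both sides of the arrow.

What comes off is carbon dioxide, with C5 now bearing two double-bonded oxygens. What remains is the allene, with C6 now bearing two double bonds, one to the methylene end C3 and one to the carbon that holds the furan ring.

On geometries from B3LYP-D3(BJ)/def2-SVP throughout: electronic energies in the gas phase, with barriers from the reactant at its lowest located minimum. +4.0 kcal/mol: by so much this step's barrier moves from B3LYP-D3(BJ)/def2-SVP, 47.2 kcal/mol, to ωB97M-V/def2-TZVP, 51.2 kcal/mol. For that change the class's median is +3.8 kcal/mol over 39 steps computed alike; eight of ten lie between +3.2 kcal/mol and +4.4 kcal/mol; this step lies inside that span. What to allow for on a next step of this class computed alike: 0.6 kcal/mol around the barrier at B3LYP-D3(BJ)/def2-SVP with the class's median added, as in eight of ten or more of these steps. For this step too the sum came within the allowance: 51.0 kcal/mol, 0.2 kcal/mol from its barrier at ωB97M-V/def2-TZVP; with nothing added the two barriers lie 4.0 kcal/mol apart; this step is one of the 39 steps counted.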